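Let us begin with what the forecaster could see: the structures, the two bonds that change, the level, the medium and what was asked. It could see no number of the calculation. On the board we draw the reaction: `Cc1cc2c(cc([C@H]3NN=C(c4c(ccs4)Br)C3)[c:1]([Cl:3])n2)cc1.c1ccc[n-:8]1>>N1N[C@@H](CC=1c1c(ccs1)Br)c1[c:1](nc2c(ccc(c2)C)c1)-[n:8]1cccc1.[Cl-:3]`. The change drawn is an attack by an anionic nucleophile at an aromatic carbon that bears a halogen.

Let us read the left side together. The substrate has two fused six-membered rings with one ring nitrogen, and C1 carries Cl3 beside that nitrogen. On the carbon next to C1 hangs a five-membered ring with two adjacent nitrogens, one of them bearing a hydrogen. That ring in turn carries a five-membered sulfur ring with a bromine on it. The pyrrolide is a five-membered ring with its negative charge drawn on N8. On the right side, C1-N8 is a new bond and C1-Cl3 is lost, with chloride as the second product.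

From these drawings the forecaster reasoned toward a barrier. It reasoned that the ring nitrogen should take up negative charge as the new bond forms, so C1 would be an activated position. The forecaster judged the pyrrolide a weak nucleophile because its charge is shared around its ring. It expected one concerted passage, or at most a very shallow adduct. The forecaster assumed that the bare anion would bind to the acidic nitrogen-hydrogen group. It reasoned that part of this binding would have to be given up at the carbon, which would raise the barrier. The forecaster pictured a fairly advanced transition state from the weak nucleophile and the concerted character. It expected the new bond to be largely formed, while the leaving group should have begun to depart.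

We turn to the calculation: gas-phase electronic energy is meant, counted from the complex of the two partners, unless noted. Energies and structures stem from the neural network potential OrbMol v2.

How large is the barrier? The calculation puts it at a barrier of 11.8 kcal/mol. The blind guess of 16.0 kcal/mol for the barrier turned out 4.2 kcal/mol too high. For the step as a whole we note a -33.2 kcal/mol reaction energy from start to end of the path, the products staying together as one complex. The path was traced from a single starting conformer.

What does the saddle point look like? GFN2-xTB supplied the Wiberg bond orders and the charges. On the board we write a C1-N8 bond order of 0.37 in the transition state and a C1-Cl3 bond order of 0.88.

Now the lengths, and the bond to chlorine comes up on the board. In the reactant we find C1-Cl3 at 1.76 Å at the start of the path. The saddle point shows C1-Cl3 of length 1.80 Å in the transition structure. The guess of 2.10 Å for C1-Cl3 turned out 0.30 Å too long.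

We go over to the other bond. In the product we find C1-N8 of length 1.42 Å at the path's product end. The optimised structure of the saddle point has a C1-N8 length of 2.03 Å in the transition structure. The guess of 1.85 Å for C1-N8 came out 0.18 Å too short. The potential was fitted to ωB97M-V in def2-TZVPD. The energy of the saddle point was lowered by three tenths of a kcal/mol, to match DFT on like steps.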